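The reactant `[CH3:2][CH2:6][N+:1](C)(C)[CH-:8][c:7]1ccccc1Cl` has a positively charged nitrogen, N1, carrying two methyl groups, an ethyl group and the carbon C8, which bears the formal negative charge. The step with its reacting atoms labelled is `C[N+:1](C)([CH2:6][CH3:2])[CH-:8][c:7]1ccccc1Cl>>[CH2:2]=[CH2:6].C[N:1](C)[CH2:8][c:7]1ccccc1Cl`. As drawn, from left to right, this step is an alpha',beta elimination of a free ammonium ylide over five centres, the ylide carbon taking the beta hydrogen, giving an alkene and a tertiary amine.

C8 holds one hydrogen and is joined to C7, a carbon of a benzene ring, and the ring carbon next to C7 bears a chlorine. In the ethyl group, C6 is the methylene end, bonded to N1, and C2 is the methyl end, with H2 as one of its three hydrogens. The positive and negative charges stand on neighbouring atoms, N1 and C8. The H2-C2 bond breaks and the H2-C8 bond forms. The C6-N1 bond breaks as well, which takes the ethyl group off the nitrogen. The C2-C6 bond rises to a double bond. What is new in the products is that double bond in the alkene `[CH2:2]=[CH2:6]` and, in the amine `C[N:1](C)[CH2:8][c:7]1ccccc1Cl`, a neutral N1 and a neutral C8 that now bears H2.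

The two barriers told here count from the reactant at its lowest located minimum; in this class one molecule passes through the saddle point; all at B3LYP-D3(BJ)/def2-SVP in the gas phase, the geometries and harmonic frequencies too. No vibration is ever at rest; what all of them keep at absolute zero is the zero-point energy, and its change enters the barrier. -3.6 kcal/mol: that is the correction of this step, whose barrier is 9.9 kcal/mol in electronic energy and 6.3 kcal/mol with zero-point energy. Among 35 steps of this class the correction runs from -4.0 kcal/mol to -1.6 kcal/mol in four cases of five, with -3.2 kcal/mol as its median; the step told here lies inside that range. Expect a further step's barrier with zero-point energy to be its electronic barrier less 3.2 kcal/mol, with a margin of 1.6 kcal/mol, as in at least four of five counted steps of the class. Applied here the rule yields 6.7 kcal/mol, the calculation 6.3 kcal/mol; that leaves 0.4 kcal/mol, which is inside the margin. B3LYP-D3(BJ)/def2-SVP puts this step's electronic barrier too low: on the same geometries ωB97M-V/def2-TZVP gives 19.8 kcal/mol.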